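The forecaster pictured two hydrogen atoms handed from the branched imine to the carbonyl partner within one ring of reacting atoms. The structures are `[H]/N=C\C(C)C` and `C=O`, with labels `[H]/N=C\[CH:3](C)[CH3:4]` and `[O:1]=[CH2:9]`. Read off the drawing, C9-H3 forms and O1-H4 forms, while H3-C3 breaks and H4-C4 breaks. C3-C4 rises to a double bond and C9-O1 drops to a single bond. The products are `CO` and `[H]/N=C\C(=C)C`.

What would have to be known to name a barrier from this alone? The forecaster reasoned that two strong bonds from carbon to hydrogen in a saturated fragment must be given up. It reasoned that the carbonyl pi bond is sacrificed as well. The forecaster thought the imine group next to C3 would weaken the bond to H3 a little, and it thought the new double bond would profit from conjugation with the imine. In the forecaster's view this help would not make the transfer easy, so a high barrier was expected. The forecaster argued that what is won back should not repay what is spent, and that the transition state should therefore be late. It expected both hydrogens to be near their new partners there. For H3 the forecaster guessed that its distances to C9 and to C3 would differ only slightly.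

The energies are electronic energies at B3LYP-D3/TZVP in the gas phase, each side as the set optimised it, each molecule on its own: the energies and the saddle point come from the RGD1 data set, which assigned the saddle point to this reaction with a trained classifier and reports no path followed from it at a DFT level. Ours are the bond orders (Wiberg, IAO basis) and the IAO charges, at B3LYP-D3(BJ)/def2-SVP on the set's geometries.

Where does H3 stand between its two carbons? The optimised saddle point, a ring of six reacting atoms, has a C9-H3 distance of 1.25 Å at the transition state. On this new bond, the forecast of 1.38 Å for C9-H3 came out 0.13 Å too long, which counts as a hit. What of the bond that H3 gives up? The same structure has an H3-C3 distance of 1.49 Å. The forecast of 1.42 Å for H3-C3 came out 0.07 Å too short, which counts as a hit.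

The other hydrogen has to be asked about too. For H4 the structure shows an H4-C4 distance of 1.27 Å and an O1-H4 distance of 1.31 Å. Distances alone do not say how much bonding is present. The bond orders speak to that: the bond order of O1-H4 at the transition state, 0.37, is smaller than that of C9-H3, 0.59, and the bond order of H4-C4 at the transition state, 0.54, is larger than that of H3-C3, 0.33. The two bonds that change only in order stand as C3-C4 with a bond order of 1.29 at the transition state and C9-O1 with a bond order of 1.31.

How far has each bond come, counted as a share of its own change? For the pair around H3, C9-H3 has made 62% of its change in bond order, and H3-C3 has made 64% of its change in bond order. For the pair around H4, O1-H4 has made 42% of its change in bond order, and H4-C4 has made 44% of its change in bond order. Between the two hydrogens, at the transition state, C9-H3 is further along than H4-C4. The evenness of the four comes out as a synchronicity of 0.87 at the transition state. On average the four forming and breaking bonds stand at 53% of their change in bond order at the transition state. As to the position of the saddle point, the blind forecast that the transition state would be late does not hold: the saddle point is central.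

How do the two sides compare in energy? The calculation finds a 4.2 kcal/mol reaction energy. For the way back there is a reverse barrier of 37.0 kcal/mol above the separate products. How high is the forward climb? It comes out as a barrier of 41.1 kcal/mol above the separate reactants. On that height, the blind forecast of 55.0 kcal/mol for the barrier came out 13.9 kcal/mol too high.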